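Student: Can you walk me along the path of this boron adduct, from one end to the other?

Tutor: Gladly, and slowly. Start at the reactant end of the path, where the bonds stand as drawn on the left of `C[N+:2]([B-:4](F)(F)[CH2:1][C:8](c1cc(F)cc(F)c1)=[CH2:9])=[CH2:3]>>C[N:2]([B:4](F)F)[CH2:3][CH2:9][C:8](c1cc(F)cc(F)c1)=[CH2:1]`. Read that left side atom by atom. B4 carries two fluorines and is bonded to N2 and to the methylene carbon C1. N2 carries a methyl group and has a double bond to the methylene carbon C3. N2 bears the formal positive charge, B4 the formal negative one. C1 is bonded to C8, C8 carries the difluorophenyl ring, and C8 has a double bond to the terminal methylene carbon C9.

Now read the right side and compare. C9-C3 forms and C1-B4 breaks. C8-C1 rises to a double bond. C9-C8 drops to a single bond. N2-C3 drops to a single bond. The formal charges are gone on the right, and B4 keeps its two fluorines and its bond to N2. The step drawn here, read from left to right, is a transfer of the allyl group from boron to the imine carbon within the adduct of an allylborane with an imine, over a ring of six, giving an aminoborane.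

Two conventions go with everything we meet on the way. Unless something else is named, an energy here is an electronic energy at B3LYP-D3(BJ)/def2-SVP in the gas phase and a barrier is counted from the minimum at the reactant end of the path. The charges are IAO charges and the bond orders are of Wiberg's kind, in the IAO basis.

With those in hand, walk up the path. Take the pair C9 and C3, with C1-B4 beside them: at 24% of the stretch of the path in which the bonds change, the electronic energy at B3LYP-D3(BJ)/def2-SVP in the gas phase is 7.8 kcal/mol above the minimum at the reactant end of the path, with C9-C3 at 2.45 Å (bond order 0.15), C1-B4 at 1.71 Å (0.77).

Where does the transition state lie? The transition state is reached at 46% of the stretch of the path in which the bonds change. How far have the bond changes come there? Judged by how far the bond changes have come at the transition state, 41% on average (under 40% early, over 60% late), the transition state is central; the per cent of the stretch says where it lies on the way, which is another measure. The reacting atoms C1, B4, N2, C3, C9 and C8 form a ring of six at that point, in the shape of a boat. Along the path the bonds change in one stage.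

How high is the transition state? The climb comes out as a barrier that comes to 11.8 kcal/mol above the minimum at the reactant end of the path, in electronic energy at B3LYP-D3(BJ)/def2-SVP in the gas phase. Beside it stands a barrier that comes to 16.2 kcal/mol above the minimum at the reactant end of the path, in electronic energy at ωB97M-V/def2-TZVP//B3LYP-D3(BJ)/def2-SVP in the gas phase.

Now walk on across the transition state. Look again at C9-C3 and C1-B4: at 74% of the stretch of the path in which the bonds change, the electronic energy at B3LYP-D3(BJ)/def2-SVP in the gas phase is 2.2 kcal/mol below the minimum at the reactant end of the path, with C9-C3 at 1.73 Å (bond order 0.86), C1-B4 at 2.18 Å (0.20). At 74% of that stretch the path is not yet at its end: the energy there lies 23.3 kcal/mol above the minimum at the product end of the path. The step has a reaction energy of -25.5 kcal/mol between the minima at the two ends of the path, in electronic energy at B3LYP-D3(BJ)/def2-SVP in the gas phase.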